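`[CH:3]#[N+:9][O-:5].Fc1cc(F)cc([C:4]#[N:1])c1`

Two bonds have to be made, C3-N1 and O5-C4, and the drawing says where: `[CH:3]#[N+:9][O-:5].Fc1cc(F)cc([C:4]#[N:1])c1>>Fc1cc(F)cc(-[c:4]2[o:5][n:9][cH:3][n:1]2)c1`. The small partner, `[CH:3]#[N+:9][O-:5]`, brings C3, N9 and O5 as a chain, with a formal plus charge on N9 and a formal minus charge on O5. The other partner, `[N:1]#[C:4]c1cc(F)cc(F)c1`, brings the cyano group, C4 and N1, on a benzene ring carrying two fluorines. As drawn, C3 is triple-bonded to N9, and C4 is triple-bonded to N1. Join C3 to N1 and O5 to C4, and those five atoms close a five-membered ring, with the difluorophenyl group on C4, in `Fc1cc(F)cc(-c2ncno2)c1`.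

The step drawn here, read from left to right, is a 1,3-dipolar cycloaddition of a nitrile oxide to a cyano group.

That much I can draw. What I want next is the height of the pass, and one saddle point can carry several honest numbers. What is the bare electronic figure? Where does it stand once vibrations and heat are counted? What does the standard state do to it? And what happens when the method changes on the same geometries?

One convention first: energies are given in electronic energy at ωB97M-V/def2-TZVP//B3LYP-D3(BJ)/def2-SVP in the gas phase and a barrier is counted from the separated molecules, unless something else is named. The climb to the saddle point comes out as a barrier of 15.4 kcal/mol above the separated molecules, in electronic energy at ωB97M-V/def2-TZVP//B3LYP-D3(BJ)/def2-SVP in the gas phase.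

The first correction on my list is zero-point energy, and with it the calculation has a barrier of 16.7 kcal/mol above the separated molecules, in electronic energy with zero-point energy at ωB97M-V/def2-TZVP//B3LYP-D3(BJ)/def2-SVP in the gas phase. Going from electronic energy to electronic energy with zero-point energy at B3LYP-D3(BJ)/def2-SVP in the gas phase raises the barrier, counted from the separated molecules, by 1.3 kcal/mol. Enthalpy is the next kind of energy, and here the pass stands at a barrier of 15.8 kcal/mol above the separated molecules, in enthalpy at ωB97M-V/def2-TZVP//B3LYP-D3(BJ)/def2-SVP in the gas phase. Going from electronic energy to enthalpy at B3LYP-D3(BJ)/def2-SVP in the gas phase moves the barrier, counted from the separated molecules, by 0.4 kcal/mol: the two values count as about the same.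

Free energy is the kind I tend to reach for when planning a reaction, and the harmonic version gives a barrier of 26.7 kcal/mol above the separated molecules, in free energy (harmonic, 1 atm) at ωB97M-V/def2-TZVP//B3LYP-D3(BJ)/def2-SVP in the gas phase. Going from electronic energy to free energy (harmonic, 1 atm) at B3LYP-D3(BJ)/def2-SVP in the gas phase raises the barrier, counted from the separated molecules, by 11.3 kcal/mol.

The treatment of low modes after Grimme gives each vibration an entropy lying between that of a harmonic oscillator and that of a free rotor, nearer the rotor the softer the vibration, while zero-point energy and enthalpy stay harmonic. Treated that way, the pass stands at a barrier of 27.5 kcal/mol above the separated molecules, in free energy (low modes after Grimme, 1 atm) at ωB97M-V/def2-TZVP//B3LYP-D3(BJ)/def2-SVP in the gas phase.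

The standard state is the last switch. With harmonic vibrations, the calculation arrives at a barrier of 24.8 kcal/mol above the separated molecules, in free energy (harmonic, 1 M) at ωB97M-V/def2-TZVP//B3LYP-D3(BJ)/def2-SVP in the gas phase. With the low modes treated as just described, the figure is a barrier of 25.6 kcal/mol above the separated molecules, in free energy (low modes after Grimme, 1 M) at ωB97M-V/def2-TZVP//B3LYP-D3(BJ)/def2-SVP in the gas phase.

Now the method, with the structures left alone. Level after level on the same structures (the saddle point and the minima on both sides, from B3LYP-D3(BJ)/def2-SVP), the barrier in electronic energy above the separated molecules in the gas phase reads 11.9 kcal/mol at B3LYP-D3(BJ)/def2-SVP, 10.5 kcal/mol at B3LYP-D3(BJ)/6-31G(d), 16.4 kcal/mol at ωB97X-D/6-311+G(d,p) and 15.4 kcal/mol at ωB97M-V/def2-TZVP. Two of those figures can be read against the level that produced the geometries. In electronic energy in the gas phase, the change from B3LYP-D3(BJ)/def2-SVP to B3LYP-D3(BJ)/6-31G(d)//B3LYP-D3(BJ)/def2-SVP lowers the barrier, counted from the separated molecules, by 1.4 kcal/mol. In electronic energy in the gas phase, the change from B3LYP-D3(BJ)/def2-SVP to ωB97X-D/6-311+G(d,p)//B3LYP-D3(BJ)/def2-SVP raises the barrier, counted from the separated molecules, by 4.5 kcal/mol.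

Over the pass lies the ring. The step has a reaction energy that comes to -56.3 kcal/mol between the minima at the two ends of the path, in electronic energy at ωB97M-V/def2-TZVP//B3LYP-D3(BJ)/def2-SVP in the gas phase. The geometry's own level gives a reaction energy that comes to -51.2 kcal/mol between the minima at the two ends of the path, in electronic energy at B3LYP-D3(BJ)/def2-SVP in the gas phase.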